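The ethyl member: `[CH2:5]=[O+:4][O-:6].CC[OH:1]>>CC[O:1][CH2:5][O:4][OH:6]`. The hydrogen member: `[CH2:5]=[O+:4][O-:6].[OH2:1]>>[CH2:5]([O:4][OH:6])[OH:1]`.

Taken from left to right as drawn, the one reaction is an addition of the O-H bond of a single water or alcohol molecule across a carbonyl oxide, computed in the gas phase and so is the other.

Both members start from the same carbonyl oxide: a methylene carbon, C5, double-bonded to the central oxygen O4, which bears the positive charge, and O4 singly bonded to the end oxygen O6, which bears the negative charge. Beside it on the left-hand side stands a second molecule with a hydroxyl oxygen, O1, carrying the hydrogen H1. That molecule is ethanol in the ethyl member and water in the hydrogen member. The right-hand side is one uncharged molecule. It has two bonds that the left-hand side lacks, C5-O1 and O6-H1. O1-H1 is gone, and C5-O4 drops to a single bond. The one group changed is the group on O1: an ethyl group in the ethyl member, a hydrogen atom in the hydrogen member. On both sides it sits directly on O1, an atom whose bonds change, beside H1 on the left-hand side and beside C5 on the right-hand side.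

The reaction energies compared come from the single level B3LYP-D3(BJ)/def2-SVP, for the gas phase; the structures of reactants and products were optimised once, at B3LYP-D3(BJ)/def2-SVP, and their harmonic frequencies come from that level too; lower means more negative or less positive, and a lower member is named only where the two differ by more than 1.0 kcal/mol; one definition serves both members: right-hand side less left-hand side, taken between the separate, relaxed molecules of the two sides; in the free energies the temperature is 298.15 K and each molecule is an ideal gas at 1 atm; where two molecules become one, the free motion of two is traded for vibration in one, and the entropy so lost puts the reaction energy in free energy above the electronic one. In electronic energy, -55.0 kcal/mol is computed as the reaction energy of the ethyl member, -53.7 kcal/mol as that of the hydrogen member; the difference comes to 1.3 kcal/mol, and the lower value belongs to the ethyl member. In free energy the reaction energy of the ethyl member is -40.3 kcal/mol and that of the hydrogen member -39.1 kcal/mol; the difference comes to 1.2 kcal/mol, and the lower value belongs to the ethyl member. The difference, the hydrogen member's reaction energy less the ethyl member's, is what a formal exchange would cost or give: the hydrogen member's reaction forwards together with the ethyl member's backwards. Between electronic energy and free energy the shifts in reaction energy are +14.7 kcal/mol for the ethyl member, +14.6 kcal/mol for the hydrogen member; the difference between the two changes by 0.1 kcal/mol, from +1.3 kcal/mol to +1.2 kcal/mol. For this class the count runs over 132 pairs, which draw on 95 reactions: signs aside, the median is 15.4 kcal/mol for a reaction energy's shift and 0.7 kcal/mol for a difference's change, and 1.6 kcal/mol bounds the change in eight pairs out of ten; 87 pairs can be ranked in electronic energy, and in free energy the ranking is unchanged in 79, reversed in 1 and lost, as too close, in 7; this pair was itself counted. For one more pair from the class, take the difference as it stands in electronic energy and use that value in free energy: eight pairs out of ten stay within 1.6 kcal/mol; the ranking is kept in 79 of 87 ranked pairs; single reaction energies are shifted at least twice as much, 15.4 kcal/mol against 0.7 kcal/mol in the median; what is measured is the change of the kind of energy, not the error of the harmonic treatment. This pair's own difference changes by 0.1 kcal/mol between the two settings, within the rule's 1.6 kcal/mol; and the ethyl member keeps the lower reaction energy from electronic energy to free energy.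

How often such an estimate holds was counted on some computed cases of the class; for further cases it may hold less often.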